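`CCC(=O)[C:8]1=[CH:6][O:2][C:7]1(C)C`

What stays the same in both reactions is the ring and the way it opens. Each reactant holds a four-membered ring of C8, C6, O2 and C7, with a double bond C6-C8, two methyl groups on C7 and a carbonyl carbon attached to C8. The two reactions, with labels on the reacting atoms, are `CCC(=O)[C:8]1=[CH:6][O:2][C:7]1(C)C>>CCC(=O)[C:8]([CH:6]=[O:2])=[C:7](C)C` and `C[C:7]1(C)[O:2][CH:6]=[C:8]1C(=O)C(F)(F)F>>C[C:7](C)=[C:8](C(=O)C(F)(F)F)[CH:6]=[O:2]`. In each, O2-C7 breaks and the ring opens. O2-C6 rises to a double bond, C8-C7 rises to a double bond, and C6-C8 drops to a single bond.

What differs is the group on C8: propanoyl in one member, trifluoroacetyl in the other. The carbonyl carbon attached to C8 is common to both, and it carries an ethyl group in the propanoyl member and a trifluoromethyl group in the trifluoroacetyl member. C8 keeps the same three neighbours from reactant to product, and it is bonded directly to C7, one end of the bond that breaks. The varied group stands on that neighbour of C7.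

What does this exchange do to the barrier? How long is the breaking bond at each transition state? Where does each step end?

The barrier comes first, and with it the convention for all energies. Read every energy as electronic energy at ωB97M-V/def2-TZVP on geometries from B3LYP-D3(BJ)/def2-SVP in the gas phase unless the sentence names something else, and every barrier as measured from the reactant at its lowest located minimum. Across the pair, from the propanoyl member to the trifluoroacetyl member the barrier in electronic energy above the reactant at its lowest located minimum at ωB97M-V/def2-TZVP//B3LYP-D3(BJ)/def2-SVP in the gas phase goes down by 1.1 kcal/mol, from 23.5 kcal/mol to 22.4 kcal/mol.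

Now each member's transition state. The bond to look at is O2-C7, the one that breaks, with C7 directly beside the carbon that bears the varied group. What length does it have at each saddle point? In the optimised structures, O2-C7 at the transition state of the propanoyl member, 2.13 Å, and that bond at the transition state of the trifluoroacetyl member, 2.14 Å, are about the same.

Where on the path do the two saddle points stand? By bond order is meant the Wiberg bond order in the IAO basis, at B3LYP-D3(BJ)/def2-SVP. The transition state is late in both members.

Where does each step end? Both products are open chains: the ring is gone, C6 carries a double bond to O2, and C7 is double-bonded to C8. The reaction energy in electronic energy between the reactant and the product, each at its lowest located minimum at ωB97M-V/def2-TZVP//B3LYP-D3(BJ)/def2-SVP in the gas phase for the propanoyl member, -12.9 kcal/mol, is lower than that for the trifluoroacetyl member, -10.4 kcal/mol.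

One question remains: what are the barriers with the method that supplied the geometries? The barrier in electronic energy above the reactant at its lowest located minimum at B3LYP-D3(BJ)/def2-SVP in the gas phase for the propanoyl member, 19.7 kcal/mol, and that for the trifluoroacetyl member, 18.9 kcal/mol, are about the same.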